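In the reactant `CC1=NO[C:6]2=[C:2](N)[CH2:5][CH:9]12` a four-membered carbon ring is fused to a five-membered ring that holds one nitrogen and one oxygen. The four-membered ring consists of C6, C2, C5 and C9. C6 carries the ring oxygen and is drawn with a double bond to C2; C2 bears the amino group; C5 is a methylene group; C9 is a carbon with one hydrogen, joined both to C6 and to the ring carbon that carries the methyl group. The product `Cc1no[c:6]([C:2](N)=[CH2:5])[cH:9]1` keeps the five-membered ring, and the four-membered ring is gone. Reading one drawing against the other gives four changes in the same step. C9-C5 breaks. C2-C5 rises to a double bond, which turns C5 into a terminal methylene end. C6-C2 drops to a single bond, the link between the ring and the new side chain. C6-C9 gains double-bond character inside the five-membered ring. At the saddle point the reacting atoms form a ring of four atoms, the same four carbons that make up the small ring of the reactant. The saddle point and the minima on both sides of it were optimised at B3LYP-D3(BJ)/def2-SVP, and every other level enters as a single point on these structures. How high is the climb for opening the ring, and how does the number move when the level changes? What does the dispersion term contribute? One convention comes ahead of the energies: barriers are counted from the minimum at the reactant end of the path; unless something else is named they are given in electronic energy, in the gas phase, at B3LYP-D3(BJ)/def2-SVP. The calculation gives a 17.7 kcal/mol barrier in electronic energy above the minimum at the reactant end of the path at B3LYP-D3(BJ)/def2-SVP in the gas phase, and beside it stands a reaction energy in electronic energy between the minima at the two ends of the path at B3LYP-D3(BJ)/def2-SVP in the gas phase that comes to -48.6 kcal/mol. With the dispersion term left out, the result is a 17.3 kcal/mol barrier in electronic energy above the minimum at the reactant end of the path at B3LYP/def2-SVP//B3LYP-D3(BJ)/def2-SVP in the gas phase. For this comparison, at B3LYP-D3(BJ)/def2-SVP, in electronic energy, the D3(BJ) dispersion term moves the barrier, counted from the minimum at the reactant end of the path, by 0.5 kcal/mol, which counts as about the same. The next level changes both the functional and the basis set, and the calculation gives a 19.6 kcal/mol barrier in electronic energy above the minimum at the reactant end of the path at M06-2X/def2-TZVP//B3LYP-D3(BJ)/def2-SVP in the gas phase. For this step, going from B3LYP-D3(BJ)/def2-SVP to M06-2X/def2-TZVP//B3LYP-D3(BJ)/def2-SVP, in electronic energy in the gas phase, raises the barrier, counted from the minimum at the reactant end of the path, by 1.8 kcal/mol. The same level yields a reaction energy in electronic energy between the minima at the two ends of the path at M06-2X/def2-TZVP//B3LYP-D3(BJ)/def2-SVP in the gas phase that comes to -47.7 kcal/mol. The remaining level shares that basis set, and here the calculation gives a 20.0 kcal/mol barrier in electronic energy above the minimum at the reactant end of the path at ωB97M-V/def2-TZVP//B3LYP-D3(BJ)/def2-SVP in the gas phase. For the ring opening, going from B3LYP-D3(BJ)/def2-SVP to ωB97M-V/def2-TZVP//B3LYP-D3(BJ)/def2-SVP, in electronic energy in the gas phase, raises the barrier, counted from the minimum at the reactant end of the path, by 2.3 kcal/mol. The calculation also gives a reaction energy in electronic energy between the minima at the two ends of the path at ωB97M-V/def2-TZVP//B3LYP-D3(BJ)/def2-SVP in the gas phase that comes to -46.1 kcal/mol.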